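Student: If a paper quotes a barrier for this shift of the carboxyl group from one nitrogen to the other, how much does that number depend on the level that was chosen?

Tutor: Let us begin with the structures as drawn. The reactant is `C[N-:7][N+:9]([C:1](=O)O)=[CH2:4]`. Two nitrogen atoms are bonded to each other. N9 bears the formal positive charge and holds three partners: the methylene carbon C4 through a double bond, the carboxyl carbon C1, and N7. N7 bears the formal negative charge and carries a methyl group besides its bond to N9. C1 belongs to a carboxylic acid group, with a carbonyl oxygen and a hydroxyl group on it.

Now the product, `C[N:7]([C:1](=O)O)[N:9]=[CH2:4]`. The acid group stands on N7, beside the methyl group, and both formal charges are gone. N9 keeps its double bond to C4 and its bond to N7. Two bonds change in the drawing: N7-C1 forms, and C1-N9 breaks. The carboxyl carbon moves from one nitrogen to its direct neighbour, so at the saddle point the reacting atoms C1, N7 and N9 form a ring of three atoms.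

That much the drawings tell us, and they tell us no energy. Here a convention is needed: the level is B3LYP-D3(BJ)/def2-SVP in the gas phase and the energies are given in electronic energy, unless something else is named; a barrier is counted from the minimum at the reactant end of the path. The saddle point and the minima on both sides of it were optimised there, and every other level is a single point on those structures.

What is open, then? How high is the climb at the geometry's own level? What does the same climb cost when the dispersion term is left out, and what at the two levels with the other basis set? How far does each of them shift the barrier?

The barriers come before the shifts. The calculation gives them side by side: keeping the structures of the saddle point and of the minima on both sides as B3LYP-D3(BJ)/def2-SVP gave them, the barrier in electronic energy above the minimum at the reactant end of the path in the gas phase is 26.0 kcal/mol at B3LYP-D3(BJ)/def2-SVP, 25.6 kcal/mol at B3LYP/def2-SVP, 24.6 kcal/mol at M06-2X/def2-TZVP and 25.1 kcal/mol at ωB97M-V/def2-TZVP.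

The energy between the two minima is a separate matter. At the geometry's own level the calculation gives a reaction energy in electronic energy between the minima at the two ends of the path at B3LYP-D3(BJ)/def2-SVP in the gas phase that comes to -34.8 kcal/mol. With the dispersion term left out it gives a reaction energy in electronic energy between the minima at the two ends of the path at B3LYP/def2-SVP//B3LYP-D3(BJ)/def2-SVP in the gas phase that comes to -34.8 kcal/mol. The next level gives a reaction energy in electronic energy between the minima at the two ends of the path at M06-2X/def2-TZVP//B3LYP-D3(BJ)/def2-SVP in the gas phase that comes to -36.8 kcal/mol. The remaining level gives a reaction energy in electronic energy between the minima at the two ends of the path at ωB97M-V/def2-TZVP//B3LYP-D3(BJ)/def2-SVP in the gas phase that comes to -36.8 kcal/mol.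

Now your question proper, the shifts against the geometry's own level, in the same order. For the dispersion term the calculation finds that at B3LYP-D3(BJ)/def2-SVP, in electronic energy, the D3(BJ) dispersion term moves the barrier, counted from the minimum at the reactant end of the path, by 0.4 kcal/mol, which counts as about the same. For the next level it finds that in electronic energy in the gas phase, the change from B3LYP-D3(BJ)/def2-SVP to M06-2X/def2-TZVP//B3LYP-D3(BJ)/def2-SVP lowers the barrier, counted from the minimum at the reactant end of the path, by 1.4 kcal/mol. And for the remaining one, in electronic energy in the gas phase, the change from B3LYP-D3(BJ)/def2-SVP to ωB97M-V/def2-TZVP//B3LYP-D3(BJ)/def2-SVP moves the barrier, counted from the minimum at the reactant end of the path, by 0.9 kcal/mol, which counts as about the same.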